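I start with what is drawn. The nitrone is `C1CC1[N+:4](=[CH2:6])[O-:7]`, the same in both reactions. It has a methylene end at C6, a nitrogen N4 that carries a cyclopropyl group, and an oxygen O7. One alkyne is `COC(=O)C[C:2]#[C:1]C` and the other is `C[C:1]#[C:2]c1ccc(Br)cc1`. I check C1 in each. It carries a methyl group in both. I check C2 in each. There the two differ: a (methoxycarbonyl)methyl group in one member, a 4-bromophenyl group in the other. So the one change sits directly on an atom that gains a bond.

I write out one member in full: `C1CC1[N+:4](=[CH2:6])[O-:7].COC(=O)C[C:2]#[C:1]C>>COC(=O)C[C:2]1=[C:1](C)[CH2:6][N:4](C2CC2)[O:7]1`. Two bonds form, C6-C1 and O7-C2, and they close a ring of five atoms. The other member forms the same two bonds. I commit to that frame and turn to the change.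

The forecaster reasoned that the ester group was one saturated carbon removed from the triple bond. It expected that alkyne to behave like a sluggish dialkyl alkyne. The forecaster thought the 4-bromophenyl ring would conjugate directly with the triple bond. That conjugation should lower the empty orbital of the alkyne. The forecaster assumed the bromine would add slightly to that acceptor character. The forecaster concluded that the aryl alkyne would have the lower barrier, and it guessed a gap between the two.

Energies enter here: unless the sentence names something else, read every energy as electronic energy at ωB97M-V/def2-TZVP on geometries from B3LYP-D3(BJ)/def2-SVP in the gas phase and every barrier as measured from the complex of the two partners. On the order of the two barriers: the blind forecast that the 4-bromophenyl member would have the lower barrier holds: the barrier in electronic energy above the complex of the two partners at ωB97M-V/def2-TZVP//B3LYP-D3(BJ)/def2-SVP in the gas phase for the (methoxycarbonyl)methyl member, 21.8 kcal/mol, is higher than that for the 4-bromophenyl member, 20.6 kcal/mol. In the calculation, the barrier in electronic energy above the complex of the two partners at ωB97M-V/def2-TZVP//B3LYP-D3(BJ)/def2-SVP in the gas phase of the 4-bromophenyl member lies 1.2 kcal/mol below that of the (methoxycarbonyl)methyl member. The blind forecast of 2.5 kcal/mol for the gap by which the 4-bromophenyl member would lie below the other, both barriers taken in electronic energy above the complex of the two partners at ωB97M-V/def2-TZVP//B3LYP-D3(BJ)/def2-SVP in the gas phase, came out 1.3 kcal/mol too large, which counts as a hit. The geometry's own level gives an 18.2 kcal/mol barrier in electronic energy above the complex of the two partners at B3LYP-D3(BJ)/def2-SVP in the gas phase for the (methoxycarbonyl)methyl member. Beside it stands a 17.5 kcal/mol barrier in electronic energy above the complex of the two partners at B3LYP-D3(BJ)/def2-SVP in the gas phase for the 4-bromophenyl member.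

Now I look at the two transition states, one bond at a time. By bond order is meant the Wiberg bond order in the IAO basis, by charge the IAO charge, at B3LYP-D3(BJ)/def2-SVP. The changed group stands on C2. The bond I ask about next is O7-C2. Here O7-C2 at the transition state of the 4-bromophenyl member, 2.27 Å, is longer than that bond at the transition state of the (methoxycarbonyl)methyl member, 2.14 Å. Then I take the other new bond, C6-C1. For this one, C6-C1 at the transition state of the (methoxycarbonyl)methyl member, 2.13 Å, is longer than that bond at the transition state of the 4-bromophenyl member, 2.08 Å. I stay with the aryl member and set its two bonds against each other. At the transition state of the 4-bromophenyl member, C6-C1 is further along than O7-C2. I go back to the atom that carries the change. On that atom, the charge on C2 at the transition state of the 4-bromophenyl member, -0.02 e, is more negative than that at the transition state of the (methoxycarbonyl)methyl member, 0.01 e. The other reacting atoms are quickly done: the two members are about the same in the charge on C6, the charge on O7 and the charge on C1, all at the transition state. For the position along the path, the transition state is early in both members. I still need the far end of the step. At that end, the reaction energy in electronic energy between the minima at the two ends of the path at ωB97M-V/def2-TZVP//B3LYP-D3(BJ)/def2-SVP in the gas phase for the (methoxycarbonyl)methyl member, -41.1 kcal/mol, and that for the 4-bromophenyl member, -40.2 kcal/mol, are about the same.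

One question remains. How does the O7-C2 distance at the transition state stand beside the barrier?

In this pair the lower barrier in electronic energy above the complex of the two partners at ωB97M-V/def2-TZVP//B3LYP-D3(BJ)/def2-SVP in the gas phase goes with the longer O7-C2 distance at the transition state.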